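In `CO[C:8]1=[C:11](C)[CH2:10][CH:3]=[CH:7][CH2:6]1>>CO[c:8]1[c:11](C)[cH:10][cH:3][cH:7][cH:6]1.[H][H]`, a methoxy group sits on C8 and a methyl group on C11, and these two carbons, joined by the ring double bond C11-C8, stand next to the reacting methylene carbons: C8 is bonded to C6, and C11 to C10. The step drawn here, read from left to right, is a loss of dihydrogen from a cyclohexa-1,4-diene to an arene. The ring of the reactant has six carbons and holds a further double bond, C7-C3. C6 and C10 each carry two hydrogens, among them H6 on C6 and H10 on C10. Two bonds break, H10-C10 and C6-H6, and one forms, H10-H6, which gives dihydrogen. The other product has a benzene ring, and C6 and C10 now each bear one hydrogen. Geometries from B3LYP-D3(BJ)/def2-SVP; on them electronic energies in the gas phase, barriers from the reactant at its lowest located minimum. +0.6 kcal/mol: by so much this step's barrier moves from B3LYP-D3(BJ)/def2-SVP, 47.6 kcal/mol, to B3LYP-D3(BJ)/def2-TZVP, 48.2 kcal/mol. Its class, 100 steps computed alike, has a median of +0.4 kcal/mol for that change, with eight of ten from +0.2 kcal/mol to +0.6 kcal/mol: this step lies at the upper edge of that span. For a next step computed alike expect the barrier at B3LYP-D3(BJ)/def2-TZVP within 0.2 kcal/mol of its barrier at B3LYP-D3(BJ)/def2-SVP plus the class's median: of the steps counted, eight of ten or more bear that out. This step's own barriers, 47.6 kcal/mol at B3LYP-D3(BJ)/def2-SVP and 48.2 kcal/mol at B3LYP-D3(BJ)/def2-TZVP, differ by 0.6 kcal/mol; adding the median gives 48.0 kcal/mol and leaves 0.2 kcal/mol: within the allowance. The 100 steps counted include this step.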